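I have a diene with an ethyl group and an aldehyde with a chlorinated ring: which of their four addition paths has the lowest barrier?

Begin with what the drawing gives you. The diene is `CC/[CH:3]=[CH:2]/[CH:4]=[CH2:6]` and the aldehyde is `Clc1ccccc1[CH:8]=[O:5]`. C3, one end of the diene, carries the ethyl group and a hydrogen, and C6, the other end, is a bare methylene end. The inner carbons C2 and C4 carry one hydrogen each. In the aldehyde, C8 carries a hydrogen and the aryl ring, and the chlorine stands on the ring carbon next to the one bonded to C8. O5 is double-bonded to C8 and carries nothing else.

The diene offers two ends and the carbonyl offers two ends, so two pairings are open. In the pairing called ortho, C3-C8 and C6-O5 form, which gives `CC[C@H:3]1[CH:2]=[CH:4][CH2:6][O:5][C@@H:8]1c1ccccc1Cl` on the exo path and `CC[C@H:3]1[CH:2]=[CH:4][CH2:6][O:5][C@H:8]1c1ccccc1Cl` on the endo path. In the pairing called meta, C6-C8 and C3-O5 form, which gives `CC[C@H:3]1[CH:2]=[CH:4][CH2:6][C@H:8](c2ccccc2Cl)[O:5]1` on the exo path and `CC[C@@H:3]1[CH:2]=[CH:4][CH2:6][C@H:8](c2ccccc2Cl)[O:5]1` on the endo path. On each path C2-C4 rises to a double bond, while C3-C2, C4-C6 and C8-O5 each drop to a single bond. The reacting atoms form a ring of six atoms at each transition state, and the names endo and exo tell the two members of a pairing apart.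

What would one expect from these structures alone? The forecaster reasoned that the ethyl group on C3 would act as a weak donor and would leave C6 as the most nucleophilic end of the diene. It expected C8 to be the electrophilic end of the carbonyl, and it judged that C6 with C8 and C3 with O5 would be the best pairing. It argued that the ortho pairing would mismatch that electronic preference and would place the ethyl group and the aryl ring on adjacent forming centers. Both effects should put the ortho barriers above the meta ones, and that penalty should outweigh the difference between endo and exo. The forecaster thought that within each pairing the endo arrangement would let the aryl ring lean on the C2-C4 fragment and pick up attractive contacts. The forecaster expected that the endo meta path would come lowest, the exo meta path next, the endo ortho path after it and the exo ortho path highest.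

For the energies, unless the sentence names something else, read every energy as electronic energy at ωB97M-V/def2-TZVP on geometries from B3LYP-D3(BJ)/def2-SVP in the gas phase and every barrier as measured from the separated molecules. The blind forecast that the barriers would rise in the order the endo meta path, the exo meta path, the endo ortho path and the exo ortho path holds: in rising order of the barrier in electronic energy above the separated molecules at ωB97M-V/def2-TZVP//B3LYP-D3(BJ)/def2-SVP in the gas phase: the endo meta path, 19.9 kcal/mol; the exo meta path, 22.1 kcal/mol; the endo ortho path, 24.9 kcal/mol; the exo ortho path, 26.2 kcal/mol.

Take the two meta paths side by side: the barrier in electronic energy above the separated molecules at ωB97M-V/def2-TZVP//B3LYP-D3(BJ)/def2-SVP in the gas phase of the endo meta path lies 2.2 kcal/mol below that of the exo meta path. The endo meta path is favoured over the exo meta path, of the paths computed. Between the two endo paths, the barrier in electronic energy above the separated molecules at ωB97M-V/def2-TZVP//B3LYP-D3(BJ)/def2-SVP in the gas phase of the endo meta path lies 5.0 kcal/mol below that of the endo ortho path. Across both the pairing and the shape, the barrier in electronic energy above the separated molecules at ωB97M-V/def2-TZVP//B3LYP-D3(BJ)/def2-SVP in the gas phase of the exo ortho path lies 6.3 kcal/mol above that of the endo meta path.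

What do the four transition states look like? By bond order is meant the Wiberg bond order in the IAO basis, at B3LYP-D3(BJ)/def2-SVP. The transition state is central in all four paths. The calculation finds lengths of 2.06 Å for C6-C8 and 1.99 Å for C3-O5 at the transition state of the endo meta path, along with a synchronicity of 0.91 at the transition state of the endo meta path. On average the two forming bonds stand at 44% of their change in bond order at the transition state of the endo meta path. Its partner in the meta pairing has lengths of 2.09 Å for C6-C8 and 1.98 Å for C3-O5 at the transition state of the exo meta path, along with a synchronicity of 0.93 at the transition state of the exo meta path. On average the two forming bonds stand at 43% of their change in bond order at the transition state of the exo meta path.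

In the ortho pairing the forming bonds carry other labels, and the optimised structure has lengths of 2.17 Å for C3-C8 and 1.90 Å for C6-O5 at the transition state of the endo ortho path, along with a synchronicity of 0.96 at the transition state of the endo ortho path. C6-O5 and C3-C8 are about equally far along at the transition state of the endo ortho path, and on average the two forming bonds stand at 45% of their change in bond order at the transition state of the endo ortho path. The exo partner comes to lengths of 2.17 Å for C3-C8 and 1.90 Å for C6-O5 at the transition state of the exo ortho path, along with a synchronicity of 0.95 at the transition state of the exo ortho path. At the transition state of the exo ortho path, C6-O5 and C3-C8 are about equally far along, and on average the two forming bonds stand at 44% of their change in bond order at the transition state of the exo ortho path.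

Last come the reaction energies. In rising order of the reaction energy in electronic energy between the separate, relaxed molecules of the two sides at ωB97M-V/def2-TZVP//B3LYP-D3(BJ)/def2-SVP in the gas phase: the endo meta path, -28.3 kcal/mol, and the exo meta path, -27.7 kcal/mol, about the same; the endo ortho path, -25.3 kcal/mol, and the exo ortho path, -24.3 kcal/mol, about the same. Does the reaction energy go along with the barrier here?

Among the four paths, in every pair that differs in both, the lower barrier in electronic energy above the separated molecules at ωB97M-V/def2-TZVP//B3LYP-D3(BJ)/def2-SVP in the gas phase goes with the lower reaction energy between the separate, relaxed molecules of the two sides; in two further pairs the barrier differs though the reaction energy does not.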